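`COC(OC)/[CH:8]=[CH:3]/[CH2:2][N+:6](C)(C)[O-:1]>>COC(OC)[C@@H:8]([CH:3]=[CH2:2])[O:1][N:6](C)C`

`C[N+:6](C)([O-:1])[CH2:2]/[CH:3]=[CH:8]/c1cccc(F)c1>>C[N:6](C)[O:1][C@@H:8](c1cccc(F)c1)[CH:3]=[CH2:2]`

The two reactions shown share their class: either one, taken from left to right as drawn, is a [2,3]-Meisenheimer rearrangement of an allylic amine oxide.

The dimethoxymethyl member and the 3-fluorophenyl member share one reacting skeleton, and the left-hand side of each is an allylic amine oxide. There N6 carries two methyl groups, O1 and the methylene carbon C2, with a formal positive charge on N6 and a formal negative charge on O1; C2 is joined to C3, and C3 is double-bonded to C8 in a trans alkene. The right-hand side of each is a neutral compound in which N6 is bonded to O1, and O1 is bonded to C8, now a stereocentre that also bears a terminal vinyl group made up of C3 and C2. In both reactions the C8-O1 bond forms and the C2-N6 bond breaks; C3-C2 rises to a double bond and C8-C3 drops to a single bond. The one group changed is the substituent on C8: a carbon bearing two methoxy groups in the dimethoxymethyl member, a fluorinated benzene ring in the 3-fluorophenyl member. On the left-hand side this group stands on the alkene end C8, and on the right-hand side on C8 again, the atom that carries the new bond to O1.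

The four numbers rest on the structures optimised in the gas phase; either member's reaction energy is a difference between the reactant and the product, each at its lowest located minimum: right-hand side less left-hand side; lower means more negative or less positive, and a lower member is named only where the two differ by more than 1.0 kcal/mol; the four reaction energies are electronic energies, computed at B3LYP-D3(BJ)/def2-SVP.

For the reaction energy in the gas phase the calculation returns -16.9 kcal/mol for the dimethoxymethyl member and -12.6 kcal/mol for the 3-fluorophenyl member; the dimethoxymethyl member's reaction energy is the lower of the two, by 4.3 kcal/mol.

Taken in a conductor-like polarizable continuum model of acetonitrile, the reaction energy is -11.1 kcal/mol in the dimethoxymethyl member's case and -4.9 kcal/mol in the 3-fluorophenyl member's, so that the dimethoxymethyl member lies 6.2 kcal/mol lower.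

Run the 3-fluorophenyl member's reaction forwards and the dimethoxymethyl member's backwards, on paper: the energy of that exchange is the 3-fluorophenyl member's reaction energy less the dimethoxymethyl member's.

Putting the conductor-like model of acetonitrile in place of the gas phase shifts the dimethoxymethyl member's reaction energy by +5.8 kcal/mol and the 3-fluorophenyl member's by +7.7 kcal/mol; the difference reads +4.3 kcal/mol in the gas phase and +6.2 kcal/mol in the conductor-like model of acetonitrile and so changes by 1.9 kcal/mol.

For this class the count runs over 128 pairs, which draw on 81 reactions: the median shift of a reaction energy is 6.6 kcal/mol in size, the median change of a difference 0.8 kcal/mol; eight in ten differences change by 1.3 kcal/mol or less; ranking is possible in the gas phase for 81 pairs: in the conductor-like model of acetonitrile the ranking comes out the same in 72, opposite in none, too close to call in 9; this pair is one of the pairs counted for the class.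

For one more pair from the class, take the difference as it stands in the gas phase and use that value in the conductor-like model of acetonitrile: eight pairs out of ten stay within 1.3 kcal/mol; the lower member stays the lower in 72 of 81 pairs that can be ranked; one reaction energy alone shifts by 6.6 kcal/mol in the median, at least double the 0.8 kcal/mol of a difference; the 1.3 kcal/mol reflects how the differences scatter, not how accurate the continuum model is.

In this pair the difference changes by 1.9 kcal/mol, outside the rule's 1.3 kcal/mol; the ranking is the same both times: the dimethoxymethyl member lies lower in the gas phase and in the conductor-like model of acetonitrile.

How often such an estimate holds was counted on some computed cases of the class; for further cases it may hold less often.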